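How high is the barrier for this step? We put the iron dihydride and the phenyl triazole aldehyde on the board: `c1ccc(-n2ncc([CH:3]=[O:5])n2)cc1.[FeH2:7]<-1<-2(<-[C-]#[O+])<-[P:9](CC[NH:8]2CC[P:4]1(C(C)C)C(C)C)(C(C)C)C(C)C>>[FeH+:7]<-1<-2(<-[P:9](CC[NH:8]1CC[P:4]2(C(C)C)C(C)C)(C(C)C)C(C)C)<-[C-]#[O+].c1ccc(-n2ncc([CH2:3][O-:5])n2)cc1`. As drawn, the step is a hydride transfer from iron to a carbonyl carbon, which gives an ion pair. In the drawing C3-H7a forms while Fe7-H7a breaks. The neural network potential OrbMol v2 produced the geometries and energies. An arrow in the drawing is a bond whose two electrons come from the ligand. The ligands on Fe7 at the start include carbon monoxide and an amine pincer with two diisopropylphosphino arms. Fe7 also carries H7b, N8 carries H8, and C3 carries O5 and sits on a triazole ring with a phenyl group on its central nitrogen. At the start the two drawn molecules form one complex. The complex was taken as a singlet throughout.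

The forecaster had the drawing, the kind of step, the method and a note on the starting form, and no number. The forecaster read the iron as electron-rich and low-spin, held by two donating phosphine arms and an amine, and took H7a, set opposite the second hydride H7b, to be weakly held and strongly hydridic, with carbon monoxide doing little to tame it. The electron-poor triazole ring seemed to activate the aldehyde by drawing density from C3 and spreading the charge growing on O5. With H8 on the same face as H7a, the forecaster pictured an outer-sphere approach in which H7a reaches C3 while H8 holds O5, and judged that this contact would pull the barrier well down, despite the usual gas-phase cost of separating charge. The forecaster then weighed the product, a tight ion pair around an iron cation with H7b opposite the empty site, and reckoned that Coulomb attraction and the new C3-H7a bond would pay for the lost pi bond and the separation, leaving a mildly downhill change. The saddle point was pictured as fairly early to central, with Fe7-H7a stretched only a little and C3-H7a still long.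

Now we read what the calculation gives. OrbMol v2 was fitted to ωB97M-V/def2-TZVPD, and a small network trained at this level on like steps corrected the electronic energies. Zero-point energy is not part of the electronic energies, and a hydrogen moves in this step. The scale is gas-phase electronic energy, from the starting form. The step has a barrier of 4.5 kcal/mol. The start is one located arrangement of the partners, in one conformer, which need not be the lowest. The guess of 8.0 kcal/mol for the barrier turned out 3.5 kcal/mol too high. The second minimum sits 1.6 kcal/mol below the first, and that leaves 6.1 kcal/mol for the reverse step. On end minus start the forecaster named -2.0 kcal/mol, which is 0.4 kcal/mol too low. We now sketch the geometry. At the transition state C3-H7a comes to 1.66 Å, and Fe7-H7a is 1.65 Å in the transition state. On C3-H7a in the transition structure the forecaster said 1.72 Å, which is 0.06 Å too long. The guess of 1.65 Å for Fe7-H7a at the transition state met the computed value. At the transition state O5···H8 reads 1.77 Å, and at the transition state N8-H8 stands at 1.03 Å. O5-C3 comes to 1.25 Å at the saddle. Fe7-H7b measures 1.54 Å at the saddle point. Fe7-P9 measures 2.21 Å in the transition structure, and Fe7-P4 stands at 2.20 Å at the saddle point. We close on the ends of the step. The step ends at an ion pair, in which O5 is held by H8 on N8. The drawing leaves it out, but at the end H7a is still held by Fe7 as well. Bond lengths at the start and the end are left out, as too few were checked.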